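Start with what the drawing allows and trust nothing else yet: `CO[C@H:9]1[C:8](=O)[CH:6]=[C:2]1c1ccc(C#N)cc1>>CO/[CH:9]=[C:2](/c1ccc(C#N)cc1)[CH:6]=[C:8]=O`. On the left stands a four-membered ring. Its atoms are C2, C6, C8 and C9. C9 carries a methoxy group and one hydrogen. Its neighbour C8 is the carbonyl carbon. C6 carries one hydrogen and is doubly bonded to C2, and C2 carries the aryl ring with its cyano group in the para position. The two substituents therefore sit on C9 and C2, and the carbonyl group sits on C8.

What must change on the way to the right-hand side? Nothing is added and nothing leaves: both sides hold the same atoms. The C8-C9 bond breaks. C2-C9 rises to a double bond, C8-C6 rises to a double bond, and C6-C2 drops to a single bond. The methoxy group stays on C9, and the aryl ring stays on C2.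

As drawn, from left to right, this step is an electrocyclic ring opening of a cyclobutenone to a vinylketene.

What would one have expected from these structures alone? The forecaster mistakenly reasoned that the methoxy group on C9 would rotate outward as the ring opens; the drawn product has that group cis to C6, which means inward rotation. From that mistaken premise it reasoned that the lone pair of that oxygen would push electron density into the breaking bond and would stabilise the transition state strongly. The forecaster thought that the aryl ring should conjugate with the new double bond and should help the transition state to a lesser degree. The forecaster argued that opening the four-membered ring should also drive the reaction. From all this it expected a barrier below that of an unsubstituted ring of this type. The forecaster expected the stretching of the breaking bond and the rotation of both ends to stand roughly level at the saddle, so the transition state should be central. It reasoned that a single concerted motion would give a path in one stage.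

Three questions then stand open: how high is the saddle, where on the path does it lie, and does the path run in one piece? The terms of any answer have to be fixed beforehand. Unless something else is named, an energy here is an electronic energy at B3LYP-D3(BJ)/def2-SVP in the gas phase, and a barrier is counted from the minimum at the reactant end of the path. Bond orders are Wiberg bond orders in the IAO basis.

The bond to watch is C8-C9, the one that breaks. Where do its atoms stand near the start of the stretch, and what does that position cost? At 6% of the stretch of the path in which the bonds change the electronic energy at B3LYP-D3(BJ)/def2-SVP in the gas phase is 15.4 kcal/mol above the minimum at the reactant end of the path, with C8-C9 at 1.71 Å (bond order 0.81).

The next thing to know is how high the saddle stands. The climb comes out as a 32.8 kcal/mol barrier in electronic energy above the minimum at the reactant end of the path at B3LYP-D3(BJ)/def2-SVP in the gas phase. Beside it stands a 37.0 kcal/mol barrier in electronic energy above the minimum at the reactant end of the path at ωB97M-V/def2-TZVP//B3LYP-D3(BJ)/def2-SVP in the gas phase. On the height, the blind forecast of 24.0 kcal/mol for the barrier in electronic energy above the minimum at the reactant end of the path at B3LYP-D3(BJ)/def2-SVP in the gas phase was 8.8 kcal/mol too low.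

A sceptic asks next where on the stretch this saddle sits. The transition state lies at 49% of the stretch of the path in which the bonds change. And at what place does the breaking bond pass the middle of its change? C8-C9 reaches half of its change at 45% of that stretch. The blind forecast that the transition state would be central holds: judged by how far the bond changes have come, the transition state is central.

What of the form of the path as a whole? The forecast that the path would run in one stage holds: the path runs in one stage.

One more place remains to be checked, behind the saddle. What is left of C8-C9 at the far edge of the stretch? At 99% of the stretch of the path in which the bonds change the electronic energy at B3LYP-D3(BJ)/def2-SVP in the gas phase is 16.3 kcal/mol above the minimum at the reactant end of the path, with C8-C9 at 2.56 Å (bond order 0.08). At 99% of that stretch the path is not yet at its end: the energy there lies 16.0 kcal/mol above the minimum at the product end of the path. The calculation gives a reaction energy of 0.3 kcal/mol in electronic energy between the minima at the two ends of the path at B3LYP-D3(BJ)/def2-SVP in the gas phase.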